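`O=[C:6]1[CH2:8][C:5](c2ccc(F)cc2)=[CH:7][CH2:1][O:2]1>>O=[C:6]=[O:2].Fc1ccc([C:5](=[CH2:8])[CH:7]=[CH2:1])cc1`

`O=[C:6]1[CH2:8][CH:5]=[CH:7][CH2:1][O:2]1>>O=[C:6]=[O:2].[CH2:8]=[CH:5][CH:7]=[CH2:1]`

The two reactions shown share their class: either one, taken from left to right as drawn, is a retro-hetero-Diels-Alder loss of carbon dioxide from a 3,6-dihydro-2-pyranone to a diene.

The reacting skeleton is the same in the 4-fluorophenyl member and the hydrogen member. In each, the left-hand side is one six-membered ring of C6, C8, C5, C7, C1 and O2, with a carbonyl oxygen on C6 and a double bond between C5 and C7. The right-hand side of each holds two molecules: carbon dioxide, built from C6, O2 and that carbonyl oxygen, and an open-chain diene running C8, C5, C7, C1. Two single bonds are gone on the right: C8-C6 breaks and C1-O2 breaks, and the ring is open. Three double bonds stand on the right that the left does not have: C8-C5 rises to a double bond, C7-C1 rises to a double bond and O2-C6 rises to a double bond. C5-C7 drops to a single bond, and it joins the two double bonds of the diene. The one group that changes stands on C5: a 4-fluorophenyl group in the 4-fluorophenyl member, a hydrogen in the hydrogen member. C5 is itself an atom whose bonds change. On the left the group sits on a ring carbon of the double bond, next to C8; on the right it sits on an inner carbon of the diene, between C8 and C7.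

Reactants and products keep the structures optimised at B3LYP-D3(BJ)/def2-SVP, at whichever level their energy is computed; right-hand side less left-hand side, taken between the separate, relaxed molecules of the two sides: that is either member's reaction energy; two reaction energies within 1.0 kcal/mol of each other are too close to call; otherwise the more negative one is named as the lower; the reaction energies compared are electronic ones, for the gas phase.

The reaction energies at B3LYP-D3(BJ)/def2-SVP are 4.0 kcal/mol (the 4-fluorophenyl member) and 1.4 kcal/mol (the hydrogen member); the difference comes to 2.6 kcal/mol, and the lower value belongs to the hydrogen member.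

Taken at ωB97M-V/def2-TZVP, the reaction energy is 2.6 kcal/mol in the 4-fluorophenyl member's case and 1.0 kcal/mol in the hydrogen member's: the hydrogen member is lower in reaction energy by 1.6 kcal/mol.

The difference, the hydrogen member's reaction energy less the 4-fluorophenyl member's, is itself a reaction energy: that of a formal exchange, the hydrogen member's reaction run forwards and the 4-fluorophenyl member's run backwards.

Between B3LYP-D3(BJ)/def2-SVP and ωB97M-V/def2-TZVP the shifts in reaction energy are -1.4 kcal/mol for the 4-fluorophenyl member, -0.4 kcal/mol for the hydrogen member; the difference was -2.6 kcal/mol and becomes -1.6 kcal/mol: a change of 1.0 kcal/mol.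

The count for this class covers 387 pairs built from 306 reactions: a reaction energy shifts by 1.3 kcal/mol in the median, a difference by 0.4 kcal/mol (sizes only); eight in ten differences change by 1.2 kcal/mol at most; a lower member is named at B3LYP-D3(BJ)/def2-SVP in 285 pairs; at ωB97M-V/def2-TZVP that member stays lower in 254, gives way in none, and the call is too close in 31; this pair is part of that count.

Given a further pair from this class, carry the difference at B3LYP-D3(BJ)/def2-SVP over unchanged; eight times out of ten the difference at ωB97M-V/def2-TZVP lies within 1.2 kcal/mol of that; the lower member stays the lower in 254 of 285 pairs that can be ranked; the 0.4 kcal/mol of a difference compares with 1.3 kcal/mol for a reaction energy on its own: at least double; whether either level is right in itself, these counts do not say.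

Carried over unchanged, this pair's difference would be off by 1.0 kcal/mol, within the 1.2 kcal/mol allowed; at B3LYP-D3(BJ)/def2-SVP as at ωB97M-V/def2-TZVP, the lower reaction energy belongs to the hydrogen member.

How often such an estimate holds was counted on some computed cases of the class; for further cases it may hold less often.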